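Student: How high is the barrier when `C/[CH:8]=[CH:4]/[C:3](C)(N)[OH:1]` falls apart into an amide, an alkyne and dihydrogen in one motion, and what does the transition state look like?

Tutor: Start where the forecaster started, with the structures alone. The forecaster pictured a cyclic array of the hydroxyl hydrogen, the oxygen, the carbon that bears the amino group, the two alkene carbons and the vinylic hydrogen. It reasoned that the two hydrogens would leave as a pair while the oxygen lone pair pushed in to build the carbonyl group. The forecaster judged such a loss of dihydrogen to be costly, since a vinylic bond to hydrogen should be strong and the new alkyne pi bond should be a poor return for a carbon-carbon sigma bond. The forecaster thought that the amino group would help the growing carbonyl, and it thought that the methyl group would help the alkyne end. The forecaster concluded that neither would offset the cost, so the barrier should lie above that of an ordinary reaction of this family. It also reasoned that the products would be high in energy, so the transition state should lie toward the product side. On that ground the forecaster expected C3-C4 to be stretched toward rupture and C8-H8 to be clearly stretched as well.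

Now read the labelled reaction, `C/[CH:8]=[CH:4]/[C:3](C)(N)[OH:1]>>C[C:3](N)=[O:1].C[C:8]#[CH:4].[H][H]`. Three bonds break, namely C8-H8, C3-C4 and O1-H1, and one bond, H1-H8, forms. The products are `CC(N)=O`, `C#CC` and `[H][H]`. The reacting atoms form a ring of six atoms at the transition state, and the path has a single stage.

Take the geometry bond by bond. The vinylic bond starts with a C8-H8 distance of 1.10 Å at the reactant end of the path, and the optimised saddle point has a C8-H8 distance of 1.59 Å at the transition state. For this bond to hydrogen, the forecast of 1.45 Å for C8-H8 is 0.14 Å shorter than the calculated value and counts as a hit. The carbon-carbon bond that ties the two heavy fragments begins with a C3-C4 distance of 1.52 Å at the reactant end of the path and reaches a C3-C4 distance of 2.25 Å at the transition state. The forecast of 2.15 Å for C3-C4 is 0.10 Å shorter than the calculated value and counts as a hit. The remaining two contacts of the ring show an O1-H1 distance of 1.35 Å and an H1-H8 distance of 0.91 Å.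

How far has each bond come? A word on definitions: bond orders are Wiberg bond orders in the IAO basis and charges are IAO charges, at B3LYP-D3(BJ)/def2-SVP. In these terms, C3-C4 has covered 70% of the way to its product bond order at the transition state, and C8-H8 has covered 69% of the way to its product bond order. Going on round the ring, O1-H1 has covered 63% of the way to its product bond order, and H1-H8 has covered 55% of the way to its product bond order. As a summary figure, on average the four forming and breaking bonds stand at 64% of their change in bond order. On the place of the saddle point along the path, the blind forecast that the transition state would be late holds: the saddle point is late.

That leaves the energy. The convention is this: what follows is electronic energy at ωB97M-V/def2-TZVP on geometries from B3LYP-D3(BJ)/def2-SVP in the gas phase wherever nothing else is named, with each barrier counted from the minimum at the reactant end of the path. The products lie at a reaction energy of 39.5 kcal/mol in electronic energy between the minima at the two ends of the path at ωB97M-V/def2-TZVP//B3LYP-D3(BJ)/def2-SVP in the gas phase. The climb to the saddle point is a barrier of 94.3 kcal/mol in electronic energy above the minimum at the reactant end of the path at ωB97M-V/def2-TZVP//B3LYP-D3(BJ)/def2-SVP in the gas phase. Set against that number, the blind forecast of 66.0 kcal/mol for the barrier in electronic energy above the minimum at the reactant end of the path at ωB97M-V/def2-TZVP//B3LYP-D3(BJ)/def2-SVP in the gas phase lies 28.3 kcal/mol under the calculated value.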